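What does exchanging the 2-chlorophenyl group on the aldehyde carbon for a 1,3-dioxolan-2-yl group do to this cycloaddition?

Let us begin with what the drawing shows. The reaction of the 2-chlorophenyl member is `Br[c:6]1o[cH:7][cH:8][cH:9]1.Clc1ccccc1[CH:3]=[O:4]>>Clc1ccccc1[C@H:3]1[C@@:6]2(Br)O[C@H:7]([CH:8]=[CH:9]2)[O:4]1`. The furan `Br[c:6]1[cH:9][cH:8][cH:7]o1` carries bromine on C6, and the ring oxygen links C6 to C7. The aldehyde `[O:4]=[CH:3]c1ccccc1Cl` has its 2-chlorophenyl ring bonded to C3, the carbonyl carbon, and O4 is the carbonyl oxygen. The other member is `Br[c:6]1o[cH:7][cH:8][cH:9]1.C1COC([CH:3]=[O:4])O1>>Br[C@@:6]12O[C@@H:7]([CH:8]=[CH:9]1)[O:4][C@@H:3]2C1OCCO1`, built from the same furan and the aldehyde `[O:4]=[CH:3]C1OCCO1`, where the 1,3-dioxolan-2-yl group stands on C3. Two bonds form in each drawing, C6-C3 and C7-O4. C3-O4 drops to a single bond, while C9-C8 rises to a double bond. The one change sits on C3, an atom that gains a bond.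

What might one expect from these structures alone? The forecaster reasoned that the 1,3-dioxolan-2-yl group would pull electron density out of the carbonyl through the sigma framework. It reasoned that this would lower the energy of the carbonyl's empty orbital. The forecaster expected that this group would have no pi system to sacrifice when C3 turns tetrahedral. It thought that the 2-chlorophenyl ring would start out conjugated with the carbonyl and would have to give that conjugation up largely along the path. The forecaster concluded that the 1,3-dioxolan-2-yl member would have the lower barrier, and it also guessed how wide the gap would be.

Unless something else is named, an energy here is an electronic energy at ωB97M-V/def2-TZVP on geometries from B3LYP-D3(BJ)/def2-SVP in the gas phase and a barrier is counted from the separated molecules. On the order of the two barriers, the blind forecast that the 1,3-dioxolan-2-yl member would have the lower barrier holds: the barrier in electronic energy above the separated molecules at ωB97M-V/def2-TZVP//B3LYP-D3(BJ)/def2-SVP in the gas phase for the 1,3-dioxolan-2-yl member, 20.9 kcal/mol, is lower than that for the 2-chlorophenyl member, 23.3 kcal/mol. The blind forecast of 3.0 kcal/mol for the gap by which the 1,3-dioxolan-2-yl member would lie below the other, both barriers taken in electronic energy above the separated molecules at ωB97M-V/def2-TZVP//B3LYP-D3(BJ)/def2-SVP in the gas phase, came out 0.6 kcal/mol too large, which counts as a hit. With the group on C3 exchanged, the barrier in electronic energy above the separated molecules at ωB97M-V/def2-TZVP//B3LYP-D3(BJ)/def2-SVP in the gas phase of the 1,3-dioxolan-2-yl member lies 2.4 kcal/mol below that of the 2-chlorophenyl member.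

Now to the two transition states. The bond orders are of Wiberg's kind, in the IAO basis, at B3LYP-D3(BJ)/def2-SVP. The exchanged group stands on C3. The bond to look at now is C6-C3, the one that C3 makes to the bromine-bearing carbon. C6-C3 at the transition state of the 2-chlorophenyl member, 2.01 Å, is longer than that bond at the transition state of the 1,3-dioxolan-2-yl member, 1.90 Å. In bond order, the share of its change in bond order that C6-C3 has made at the transition state of the 2-chlorophenyl member, 56%, and that at the transition state of the 1,3-dioxolan-2-yl member, 60%, are about the same. Then comes C7-O4, the bond that closes the ring through the carbonyl oxygen. C7-O4 at the transition state of the 1,3-dioxolan-2-yl member, 2.03 Å, is longer than that bond at the transition state of the 2-chlorophenyl member, 1.84 Å, and the share of its change in bond order that C7-O4 has made at the transition state of the 2-chlorophenyl member, 52%, is larger than that at the transition state of the 1,3-dioxolan-2-yl member, 38%.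

Inside each structure, the two new bonds can be set against each other. C6-C3 and C7-O4 are about equally far along at the transition state of the 2-chlorophenyl member, while at the transition state of the 1,3-dioxolan-2-yl member, C7-O4 is less advanced than C6-C3. Along the path, the transition state is central in both members.

The step ends at the bicyclic products `Clc1ccccc1[C@@H]1O[C@H]2C=C[C@]1(Br)O2` and `Br[C@@]12C=C[C@@H](O[C@@H]1C1OCCO1)O2`. For these, the reaction energy in electronic energy between the separate, relaxed molecules of the two sides at ωB97M-V/def2-TZVP//B3LYP-D3(BJ)/def2-SVP in the gas phase for the 1,3-dioxolan-2-yl member, -3.9 kcal/mol, is lower than that for the 2-chlorophenyl member, 0.2 kcal/mol.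

How does the barrier go with the C6-C3 distance at the transition state?

In this pair the lower barrier in electronic energy above the separated molecules at ωB97M-V/def2-TZVP//B3LYP-D3(BJ)/def2-SVP in the gas phase goes with the shorter C6-C3 distance at the transition state.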